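Start with what is drawn. The first amine oxide is `COC(OC)[C@H:9]([CH:5]=[CH2:6])[N+:8](C)(C)[O-:7]` and the second is `C[N+:8](C)([C@H:9](c1c(F)c(F)c(F)c(F)c1F)[CH:5]=[CH2:6])[O-:7]`. In both, C9 carries three things that matter: the nitrogen N8, which holds O7 and two methyl groups, the vinyl group made of C5 and C6, and one further group. That further group is the only difference: dimethoxymethyl in one member, pentafluorophenyl in the other. It sits directly on C9, an atom that loses a bond in the reaction. Written out for the dimethoxymethyl member, the step is `COC(OC)[C@H:9]([CH:5]=[CH2:6])[N+:8](C)(C)[O-:7]>>COC(OC)/[CH:9]=[CH:5]\[CH2:6][O:7][N:8](C)C`. C6-O7 forms and C9-N8 breaks. C5-C9 rises to a double bond and C6-C5 drops to a single bond, the same in both members.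

From the structures alone, the forecaster reasoned that the group on C9 would shape the barrier directly. The forecaster thought the acetal carbon would give C9 little help as the bond to nitrogen loosens. The forecaster argued that the pentafluorophenyl ring would conjugate with the new double bond and would take developing character at C9 into the ring. The acetal should offer neither effect. The forecaster expected the pentafluorophenyl member to have the lower barrier, and it guessed a figure for the gap.

Unless the sentence names something else, read every energy as electronic energy at ωB97M-V/def2-TZVP on geometries from B3LYP-D3(BJ)/def2-SVP in the gas phase and every barrier as measured from the reactant at its lowest located minimum. The blind forecast that the pentafluorophenyl member would have the lower barrier holds: the barrier in electronic energy above the reactant at its lowest located minimum at ωB97M-V/def2-TZVP//B3LYP-D3(BJ)/def2-SVP in the gas phase for the pentafluorophenyl member, 20.0 kcal/mol, is lower than that for the dimethoxymethyl member, 26.9 kcal/mol. On the size of the gap, the blind forecast of 3.0 kcal/mol for the gap by which the pentafluorophenyl member would lie below the other, both barriers taken in electronic energy above the reactant at its lowest located minimum at ωB97M-V/def2-TZVP//B3LYP-D3(BJ)/def2-SVP in the gas phase, came out 3.9 kcal/mol too small. In the calculation, the barrier in electronic energy above the reactant at its lowest located minimum at ωB97M-V/def2-TZVP//B3LYP-D3(BJ)/def2-SVP in the gas phase of the pentafluorophenyl member lies 6.9 kcal/mol below that of the dimethoxymethyl member. For comparison, the barrier in electronic energy above the reactant at its lowest located minimum at B3LYP-D3(BJ)/def2-SVP in the gas phase for the pentafluorophenyl member, 10.0 kcal/mol, is lower than that for the dimethoxymethyl member, 15.8 kcal/mol.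

Now the two transition states. The bond orders are of Wiberg's kind, in the IAO basis, at B3LYP-D3(BJ)/def2-SVP. The group stands on C9. The next thing to ask about is the bond from C9 to nitrogen. In the optimised structures, C9-N8 at the transition state of the pentafluorophenyl member, 2.02 Å, is shorter than that bond at the transition state of the dimethoxymethyl member, 2.22 Å. As for bond order, the share of its change in bond order that C9-N8 has made at the transition state of the pentafluorophenyl member, 46%, is smaller than that at the transition state of the dimethoxymethyl member, 62%. Then comes the vinyl end, where oxygen attaches to C6. At this end, C6-O7 at the transition state of the dimethoxymethyl member, 2.29 Å, is shorter than that bond at the transition state of the pentafluorophenyl member, 2.64 Å. In bond order, the share of its change in bond order that C6-O7 has made at the transition state of the pentafluorophenyl member, 9%, is smaller than that at the transition state of the dimethoxymethyl member, 26%.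

Each member can also be read on its own. For the dimethoxymethyl member, C9-N8 is further along than C6-O7 at the transition state of the dimethoxymethyl member, and the transition state of the dimethoxymethyl member is central. At the transition state of the pentafluorophenyl member, C6-O7 is less advanced than C9-N8, and the transition state of the pentafluorophenyl member is early. Where the step ends, the reaction energy in electronic energy between the reactant and the product, each at its lowest located minimum at ωB97M-V/def2-TZVP//B3LYP-D3(BJ)/def2-SVP in the gas phase for the pentafluorophenyl member, -16.9 kcal/mol, is lower than that for the dimethoxymethyl member, -12.2 kcal/mol.

Does the C6-O7 distance at the transition state go along with the barrier here?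

In this pair the lower barrier in electronic energy above the reactant at its lowest located minimum at ωB97M-V/def2-TZVP//B3LYP-D3(BJ)/def2-SVP in the gas phase goes with the longer C6-O7 distance at the transition state.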